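`O=C(C(F)(F)F)/[CH:7]=[CH:2]/COC/[CH:9]=[CH:5]/[CH:1]=[CH2:4]`

Two carbon-carbon bonds have to be made, C4-C7 and C9-C2, in the reaction `O=C(C(F)(F)F)/[CH:7]=[CH:2]/COC/[CH:9]=[CH:5]/[CH:1]=[CH2:4]>>O=C(C(F)(F)F)[C@H:7]1[CH2:4][CH:1]=[CH:5][C@@H:9]2COC[C@@H:2]21`. No bond is lost outright. C4-C1 drops to a single bond, C5-C9 drops to a single bond, C7-C2 drops to a single bond, and C1-C5 rises to a double bond. As drawn, from left to right, this step is an intramolecular Diels-Alder reaction.

The reactant is an open chain. Its diene runs over C4, C1, C5 and C9, with C4 as a methylene end. C7 and C2 are the carbons of the separate double bond, and C7 carries a carbonyl group that bears a trifluoromethyl group. C9 and C2 are linked through a chain of a methylene group, the ether oxygen and a second methylene group, so C9-C2 closes a ring with that chain. The new carbocycle holds C4, C1, C5, C9, C2 and C7 in that sequence, and C1-C5 is its one double bond. The product as drawn is a six-membered all-carbon ring fused to a five-membered ring that contains the oxygen. C7, C9 and C2 are stereocentres in the product as drawn.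

In what comes next, unless something else is named, barriers are counted from the minimum at the reactant end of the path and given in electronic energy, in the gas phase, at B3LYP-D3(BJ)/def2-SVP, and the bond orders are of Wiberg's kind, in the IAO basis. How long are C4-C7 and C9-C2 on the climb? 24% into the stretch of the path in which the bonds change, the electronic energy at B3LYP-D3(BJ)/def2-SVP in the gas phase stands at 11.2 kcal/mol above the minimum at the reactant end of the path; C4-C7 is 2.59 Å long (bond order 0.12), C9-C2 is 2.34 Å long (0.18).

Where does the transition state lie? 43% of the stretch of the path in which the bonds change lies before the transition state. How high does the path go? The climb comes out as a 14.5 kcal/mol barrier above the minimum at the reactant end of the path, in electronic energy at B3LYP-D3(BJ)/def2-SVP in the gas phase, set beside an 18.5 kcal/mol barrier above the minimum at the reactant end of the path, in electronic energy at ωB97M-V/def2-TZVP//B3LYP-D3(BJ)/def2-SVP in the gas phase. Is the transition state early or late? Early or late is judged here by the bond orders: on average the two forming bonds have come 36% of their way at the transition state (early under 40%, late over 60%), which makes it early; the place on the way, in per cent of the stretch, is a second measure. The path runs in one stage. At the saddle point the ring fusion is cis, and the carbonyl group on C7 is s-cis, with its oxygen on the same side of its bond to C7 as the double bond C7-C2.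

And how long are C4-C7 and C9-C2 once the saddle point is passed? 96% into the stretch of the path in which the bonds change, the electronic energy at B3LYP-D3(BJ)/def2-SVP in the gas phase stands at 20.4 kcal/mol below the minimum at the reactant end of the path; C4-C7 is 1.72 Å long (bond order 0.88), C9-C2 is 1.59 Å long (0.94). At 96% of that stretch the path is not yet at its end: the energy there lies 14.9 kcal/mol above the minimum at the product end of the path. The step has a reaction energy of -35.3 kcal/mol between the minima at the two ends of the path, in electronic energy at B3LYP-D3(BJ)/def2-SVP in the gas phase.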